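In `C[C:10]([CH3:8])=[C:1](C)[CH-:2][N+:6]#[C:3]C(F)F>>C[C:10](=[CH2:8])/[C:1](C)=[CH:2]\[N:6]=[CH:3]\C(F)F` one bond has to form, H8-C3, and one has to break, H8-C8. The hydrogen H8 starts on the methyl carbon C8, attached to C10, and ends on C3, which carries the difluoromethyl group and stands in a triple bond to N6. The chain that joins the two carbons runs C8, C10, C1, C2, N6, C3.

Along that chain the drawing changes as well. C8-C10 rises to a double bond, C1-C2 rises to a double bond, C10-C1 drops to a single bond, and N6-C3 drops to a double bond. The formal charges on C2 and N6 of the reactant are gone in the product, and C8 becomes a methylene end. As drawn, from left to right, this step is a [1,6] shift of hydrogen from a methyl group, cis to the dipole on the far carbon of the vinyl group, to the nitrile carbon of a C-vinyl nitrile ylide, giving a 2-azatriene.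

Several numbers can be quoted for one saddle point. How high does this one stand, from which minimum is the height counted, and how does it respond to the level of theory and to the medium?

Take the height first. Energies are given in electronic energy at ωB97M-V/def2-TZVP//B3LYP-D3(BJ)/def2-SVP in the gas phase and a barrier is counted from the reactant at its lowest located minimum, unless something else is named. The calculation gives a 16.3 kcal/mol barrier at ωB97M-V/def2-TZVP//B3LYP-D3(BJ)/def2-SVP in the gas phase, in electronic energy, above the reactant at its lowest located minimum.

Where else can the count begin? The minimum at the reactant end of the path is a starting point of its own. The same saddle point carries a 14.5 kcal/mol barrier at ωB97M-V/def2-TZVP//B3LYP-D3(BJ)/def2-SVP in the gas phase, in electronic energy, above the minimum at the reactant end of the path.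

What do other levels make of the same geometries? With the saddle point and the minima on both sides kept as optimised at B3LYP-D3(BJ)/def2-SVP, the barrier in electronic energy above the reactant at its lowest located minimum in the gas phase comes to 12.8 kcal/mol at B3LYP-D3(BJ)/def2-SVP, 11.5 kcal/mol at PBE0-D3(BJ)/def2-SVP, 12.7 kcal/mol at PBE0-D3(BJ)/def2-TZVP, 15.3 kcal/mol at ωB97X-D/def2-TZVP and 16.3 kcal/mol at ωB97M-V/def2-TZVP. Each of these can then be set beside the value of the level that produced the geometries. In electronic energy in the gas phase, the change from B3LYP-D3(BJ)/def2-SVP to PBE0-D3(BJ)/def2-SVP//B3LYP-D3(BJ)/def2-SVP lowers the barrier, counted from the reactant at its lowest located minimum, by 1.3 kcal/mol. Likewise, in electronic energy in the gas phase, the change from B3LYP-D3(BJ)/def2-SVP to PBE0-D3(BJ)/def2-TZVP//B3LYP-D3(BJ)/def2-SVP moves the barrier, counted from the reactant at its lowest located minimum, by 0.1 kcal/mol: the two values count as about the same. Then, in electronic energy in the gas phase, the change from B3LYP-D3(BJ)/def2-SVP to ωB97X-D/def2-TZVP//B3LYP-D3(BJ)/def2-SVP raises the barrier, counted from the reactant at its lowest located minimum, by 2.5 kcal/mol.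

What does a surrounding medium do to the barrier? Going from the gas phase to a conductor-like polarizable continuum model of acetonitrile at B3LYP-D3(BJ)/def2-SVP, in electronic energy, raises the barrier, counted from the reactant at its lowest located minimum, by 1.8 kcal/mol. Alongside it, going from the gas phase to the SMD (solvation model based on density) continuum model of acetonitrile at B3LYP-D3(BJ)/def2-SVP, in electronic energy, raises the barrier, counted from the reactant at its lowest located minimum, by 2.5 kcal/mol. For the other solvent, going from the gas phase to a conductor-like polarizable continuum model of toluene at B3LYP-D3(BJ)/def2-SVP, in electronic energy, moves the barrier, counted from the reactant at its lowest located minimum, by 0.9 kcal/mol: the two values count as about the same. Beside that, going from the gas phase to the SMD (solvation model based on density) continuum model of toluene at B3LYP-D3(BJ)/def2-SVP, in electronic energy, raises the barrier, counted from the reactant at its lowest located minimum, by 1.4 kcal/mol.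

Where does the step lead? The former H8 now stands on C3, and the product `C=C(C)/C(C)=C\N=C\C(F)F` carries no formal charges. The step has a -21.2 kcal/mol reaction energy at B3LYP-D3(BJ)/def2-SVP in the gas phase, in electronic energy, between the minima at the two ends of the path. The step shows a -25.6 kcal/mol reaction energy at ωB97M-V/def2-TZVP//B3LYP-D3(BJ)/def2-SVP in the gas phase, in electronic energy, between the minima at the two ends of the path.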